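`C=[CH:8][N:9](N)[CH2:4][N:5](N)N`

A: Four atoms make up the ring in which everything changes: C8, N9, C4 and N5. At the saddle point the reacting atoms form a ring of four atoms.

B: Show me the starting structure.

A: It is `C=[CH:8][N:9](N)[CH2:4][N:5](N)N`. The vinyl carbon C8 sits on N9, N9 carries the methylene carbon C4, and C4 carries N5 with its two amino groups.

B: And what comes out?

A: Two fragments, `N[N:9]=[CH2:4]` and `C=[CH:8][N:5](N)N`. The vinyl group moves from one nitrogen to the other. N5-C8 forms. N9-C8 breaks. C4-N5 breaks as well, and C4-N9 rises to a double bond.

B: So one bond forms and two break in the same step. Where was the geometry found?

A: At B3LYP-D3(BJ)/def2-SVP, for the saddle point and for the minima on both sides. The other levels are single points on those structures.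

B: Then my questions are these. How high is the barrier at the geometry's own level? What do the other two levels give for it? And what does the reaction energy come to at each?

A: A convention before any energy: what follows is electronic energy at B3LYP-D3(BJ)/def2-SVP in the gas phase wherever nothing else is named, with each barrier counted from the minimum at the reactant end of the path.

B: Good. The barriers, then.

A: In the calculation, with the saddle point and the minima on both sides kept as optimised at B3LYP-D3(BJ)/def2-SVP, the barrier in electronic energy above the minimum at the reactant end of the path in the gas phase comes to 70.7 kcal/mol at B3LYP-D3(BJ)/def2-SVP, 70.0 kcal/mol at M06-2X/def2-TZVP and 69.4 kcal/mol at ωB97M-V/def2-TZVP.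

B: Now the two ends of the path.

A: For the geometry's own level the computed result is a reaction energy of 4.4 kcal/mol in electronic energy between the minima at the two ends of the path at B3LYP-D3(BJ)/def2-SVP in the gas phase.

B: And the next level?

A: There the fragments come out with a reaction energy of 7.4 kcal/mol in electronic energy between the minima at the two ends of the path at M06-2X/def2-TZVP//B3LYP-D3(BJ)/def2-SVP in the gas phase.

B: The remaining one?

A: It yields a reaction energy of 6.5 kcal/mol in electronic energy between the minima at the two ends of the path at ωB97M-V/def2-TZVP//B3LYP-D3(BJ)/def2-SVP in the gas phase.

B: Back to the barrier. What are the shifts against the geometry's own level, in the same order?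

A: As for the one, going from B3LYP-D3(BJ)/def2-SVP to M06-2X/def2-TZVP//B3LYP-D3(BJ)/def2-SVP, in electronic energy in the gas phase, moves the barrier, counted from the minimum at the reactant end of the path, by 0.6 kcal/mol, which counts as about the same.

B: And the other?

A: There, going from B3LYP-D3(BJ)/def2-SVP to ωB97M-V/def2-TZVP//B3LYP-D3(BJ)/def2-SVP, in electronic energy in the gas phase, lowers the barrier, counted from the minimum at the reactant end of the path, by 1.3 kcal/mol.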